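Which bonds change in `N[CH2:8][C:6](=O)[O:9][CH:4]=O>>N[CH2:8][CH:4]=O.O=[C:6]=[O:9]`? C8-C4 forms. C8-C6 breaks. C4-O9 breaks.

What changes in this step is this: a carbon-carbon bond forms, a carbon-carbon bond breaks, a carbon-oxygen bond breaks and a carbon-oxygen single bond becomes a double bond; the class of this step holds steps that start from one molecule, taken from two public data sets and computed anew, that share one pattern of such changes with it. The sorting looks at the changing bonds and at which of them share an atom, at nothing beyond in the molecule; the members hold up to 10 non-hydrogen atoms.

What is the reactant? It is an anhydride, an open chain with no ring as drawn, in which O9 bridges two carbonyl carbons, C6 and C4. C6 bears a doubly bonded oxygen and is joined to C8, a methylene carbon that carries the amino group. C4 is a formyl carbon, with one hydrogen and a doubly bonded oxygen of its own.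

What becomes of the bond between C6 and O9? C6-O9 rises to a double bond. C6 then carries two doubly bonded oxygens.

Which atoms take part at the saddle point? There C8, C6, O9 and C4, the reacting atoms, form a ring of four atoms.

What is new in the products? One molecule has become two. C4 is now an aldehyde carbon whose carbon neighbour is C8, and this new carbon-carbon link makes aminoacetaldehyde. C6 and O9 make up carbon dioxide, a separate molecule.

Geometries from B3LYP-D3(BJ)/def2-SVP; on them electronic energies in the gas phase, barriers from the minimum at the reactant end of the path.

From B3LYP-D3(BJ)/def2-SVP to ωB97M-V/def2-TZVP this step's barrier goes from 71.6 kcal/mol to 75.0 kcal/mol: by +3.4 kcal/mol. For that change the class's median is +3.0 kcal/mol over 107 steps computed alike; eight of ten lie between +0.7 kcal/mol and +5.0 kcal/mol; this step lies inside that span. For a next step of this class computed alike: add the class's median to the barrier at B3LYP-D3(BJ)/def2-SVP and allow for 2.3 kcal/mol: in eight of ten or more of these steps the sum lay that near the barrier at ωB97M-V/def2-TZVP. On this step itself the barrier at B3LYP-D3(BJ)/def2-SVP lies 3.4 kcal/mol from the one at ωB97M-V/def2-TZVP; the median added brings it to 74.6 kcal/mol, 0.4 kcal/mol away: within the allowance. This step is one of the 107 steps counted.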